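A: Take the reaction `c1ccc(/[CH:2]=[CH:4]/[CH2:8][O:9][CH:1]=[CH2:3])nc1>>c1ccc([C@H:2]([CH2:3][CH:1]=[O:9])[CH:4]=[CH2:8])nc1`. On the left, C2 carries a six-membered ring with one nitrogen, attached through the ring carbon next to that nitrogen, and C2 is double-bonded to C4. C4 is bonded to the methylene carbon C8, and C8 to the ether oxygen O9.

B: And on the other side of O9?

A: A vinyl group: C1 is bonded to O9 and double-bonded to the terminal methylene carbon C3.

B: So the oxygen links an allyl chain, which bears the nitrogen ring at its end, to a vinyl group. The double bond between C2 and C4 is drawn trans, with the nitrogen ring and C8 on opposite sides of it. Where do C3 and C2 stand on the right?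

A: They are bonded to each other: C3-C2 forms. C3 is now a methylene carbon between C2 and C1, and C1 has become an aldehyde carbon. O9-C8 breaks, so the oxygen parts from the allyl chain and stays on C1.

B: What happens to the double bonds?

A: C1-O9 rises to a double bond, and C8-C4 rises to a double bond, which leaves C4 and C8 as a vinyl group on C2. C3-C1 drops to a single bond, and C4-C2 drops to a single bond.

B: Does any bond of the nitrogen ring change?

A: None does. The ring stays as drawn on C2, which in the product bears four different groups: hydrogen, the nitrogen ring, the vinyl group and the chain that ends in the aldehyde.

B: So one bond forms, one breaks, and four others change their order. What do the reacting atoms look like at the saddle point?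

A: C1, C3, C2, C4, C8 and O9 form a ring of six atoms there, and its shape is a boat.

B: How high does that boat lie?

A: Each number in a solvent rests on single points at the gas-phase geometries, in electronic energy at B3LYP-D3(BJ)/def2-SVP, and is set against the gas phase; the barrier is counted from the minimum at the reactant end of the path; up to 0.5 kcal/mol counts as about the same.

B: The calculation finds a barrier of 30.5 kcal/mol in the gas phase.

A: In the conductor-like model acetonitrile lowers the barrier by 1.2 kcal/mol and toluene lowers it by 0.7 kcal/mol.

B: In SMD acetonitrile lowers the barrier by 0.7 kcal/mol and toluene lowers it by 0.4 kcal/mol: the second counts as about the same as in the gas phase.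

A: Which of the two continuum models is used, the conductor-like one or SMD, moves the barrier by no more than 0.5 kcal/mol for either solvent.

B: By charge is meant the IAO charge.

A: The labelled atoms are C1, C2, C3, C4, C8 and O9 as drawn: C3-C2 forms, O9-C8 breaks, C1-O9 rises to a double bond, C8-C4 rises to a double bond, C3-C1 drops to a single bond and C4-C2 drops to a single bond.

B: Signs aside, the labelled atoms bear 0.17 e more charge at the transition state than at the reactant end of the path.

A: Of every 100 of the 2,962 steps computed alike whose labelled atoms bear over 0.10 e more charge, signs aside, at the transition state, acetonitrile in the conductor-like model lowers the barrier in 71, leaves it about the same in 20 and raises it in 9: this step is one of the 71 with the lower barrier; in SMD acetonitrile lowers this step's barrier.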